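The bonds at stake carry their labels in `O=[C:7]=[CH:3]Cl.Fc1ccc([CH:1]=[O:5])cc1>>O=[C:7]1[C@@H:3](Cl)[C@@H:1](c2ccc(F)cc2)[O:5]1`. C3-C1 forms and C7-O5 forms, two new bonds between the two molecules. No bond breaks as drawn: C3-C7 drops to a single bond, and C1-O5 drops to a single bond.

What does each molecule bring to these bonds? One reactant, `O=[C:7]=[CH:3]Cl`, is chloroketene. Its C3 bears a chlorine and a hydrogen and is double-bonded to C7, and C7 also bears a doubly bonded oxygen that has no label. The other reactant, `[O:5]=[CH:1]c1ccc(F)cc1`, is a benzaldehyde. Its C1 bears a hydrogen and a benzene ring and is double-bonded to O5, and that ring holds a fluorine in the para position.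

Which atom pairs with which? Each new bond joins an atom of one molecule to an atom of the other. C3 pairs with C1, carbon with carbon. C7 pairs with O5, carbon with oxygen.

What structure do these pairings give? The drawn product, `O=[C:7]1[O:5][C@H:1](c2ccc(F)cc2)[C@@H:3]1Cl`, holds a four-membered ring. That ring runs from O5 to C7, then to C3, then to C1 and back to O5. It is a lactone: C7 keeps its unlabelled doubly bonded oxygen and has O5 as its ester oxygen.

How does each labelled atom's bonding change? C7 goes from two neighbours to three, and O5 goes from one neighbour to two. C3 and C1 each go from three neighbours to four, and both are stereocentres in the drawn product. The chlorine stays on C3 and the fluorophenyl ring stays on C1, and neither group has a bond among those that change.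

How high is the barrier on the way to this lactone?

No structure was relaxed in a solvent: each number there rests on single points at the gas-phase geometries and is set against the gas phase; energies are electronic, at B3LYP-D3(BJ)/def2-SVP, the barrier counted from the complex of the two partners; 0.5 kcal/mol or less counts as about the same.

The calculation finds a barrier of 19.4 kcal/mol in the gas phase for this step.

With the conductor-like model, acetonitrile lowers the barrier by 2.7 kcal/mol; toluene lowers it by 1.3 kcal/mol.

With SMD, acetonitrile lowers the barrier by 3.5 kcal/mol; toluene lowers it by 1.7 kcal/mol.

The two continuum models part most for acetonitrile: SMD gives a barrier 0.8 kcal/mol lower than the conductor-like model.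

Charges are IAO charges.

The labelled atoms as drawn are C7 and C3 of the chloroketene and C1 and O5 of the aldehyde, and at them C3-C1 forms, C7-O5 forms, C3-C7 drops to a single bond and C1-O5 drops to a single bond.

The labelled atoms bear 0.11 e less charge, whatever its sign, at the transition state than at the reactant end of the path.

Take 100 steps computed alike whose labelled atoms bear over 0.10 e less charge, signs aside, at the transition state: acetonitrile in the conductor-like model lowers the barrier in 31 of them, leaves it about the same in 36 and raises it in 33; this step is among the 31 with the lower barrier; in SMD acetonitrile lowers this step's barrier.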